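On seeing the two structures, the forecaster thought of methanol adding in one motion to the carbon-nitrogen double bond of the nitroso-substituted imine. The forecaster pictured a ring of four atoms in which the hydrogen would have to bridge from oxygen to carbon at a poor angle. It reasoned that the hydrogen transfer and the making of the heavy-atom bond could not be staggered in a ring that small, and that the orbitals would be badly aligned. The forecaster judged the direction of addition to be the less natural one. It argued that the nitroso group would pull electron density from the carbon next to it, so that this carbon should be a poor taker of a proton-like hydrogen. In the forecaster's view the imine nitrogen would also be a weak partner for the oxygen of an alcohol. It thought that the nitroso group and the nitrogen lone pair might take up some of the shifting charge, but it expected this help to fall short of the basic cost. From all this a costly climb was expected. For the geometry, the forecaster expected the oxygen-hydrogen bond to be stretched but not broken, and it expected the new nitrogen-oxygen bond to be long still. With the proton somewhere between its two partners and the heavy atoms only partly joined, the transition state should be central.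

Now the structures as drawn. The reactants are `[H]/[N:6]=[CH:5]\N=O` and `C[OH:1]`, and the product is the single molecule `C[O:1][NH:6][CH2:5]N=O`. Between these pictures C5-H1 forms, N6-O1 forms and O1-H1 breaks. C5-N6 is drawn double in the reactant and single in the product. The four reacting atoms O1, H1, C5 and N6 make up the ring at the saddle point.

At that saddle point the calculation gives lengths of 1.44 Å for C5-H1 and 1.69 Å for N6-O1 and 1.25 Å for O1-H1 at the transition state. A word on terms: by bond order is meant the Wiberg bond order in the IAO basis, by charge the IAO charge, at B3LYP-D3(BJ)/def2-SVP on the data set's geometries. For the ring the calculation gives an N6-O1 bond order of 0.74 at the transition state, a C5-H1 bond order of 0.40 and an O1-H1 bond order of 0.43. The former double bond shows a C5-N6 bond order of 1.14. On how far each has come: N6-O1 has made 76% of its change in bond order, and C5-H1 has made 43% of its change in bond order. For the breaking bond, O1-H1 has made 51% of its change in bond order. By this measure N6-O1 runs ahead of the hydrogen transfer, contrary to the forecaster's guess that the two could not be staggered. Over the set, the three forming and breaking bonds have made 57% of their change in bond order on average.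

The next question is what the ring costs. For the energies, the level is B3LYP-D3/TZVP in the gas phase and the energies are given in electronic energy, unless something else is named; a barrier is counted from the separate reactants, each as the data set optimised it on its own. The saddle point and the energies, at B3LYP-D3/TZVP, come from the RGD1 data set, which assigned the saddle point to this reaction with a trained classifier and reports no path followed from it at a DFT level; ours, on the data set's geometries, are the bond orders and charges, at B3LYP-D3(BJ)/def2-SVP. The calculation gives a barrier of 64.4 kcal/mol in electronic energy at B3LYP-D3/TZVP in the gas phase (above the separate reactants, each as the data set optimised it on its own). For the balance between the two sides it gives a reaction energy of 17.1 kcal/mol in electronic energy at B3LYP-D3/TZVP in the gas phase (between the molecules of the two sides, each as the data set optimised it on its own). For the way back it gives a 47.3 kcal/mol reverse barrier in electronic energy at B3LYP-D3/TZVP in the gas phase (above the product as the data set optimised it on its own).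

That leaves the verdicts, item by item. On the height of the climb: the blind forecast of 47.0 kcal/mol for the barrier in electronic energy at B3LYP-D3/TZVP in the gas phase (above the separate reactants, each as the data set optimised it on its own) lies 17.4 kcal/mol under the calculated value. On the nitrogen-oxygen distance: the blind forecast of 1.88 Å for N6-O1 at the transition state is 0.19 Å longer than the calculated value. On the oxygen-hydrogen distance: the forecast of 1.24 Å for O1-H1 is 0.01 Å shorter than the calculated value and counts as a hit. On the look of the saddle point: the blind forecast that the transition state would be central holds: this is a central transition state.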